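Reading the labels for the bonds that have to be made and broken, start from the drawn reaction: `C[C:8](C)(/[N:2]=[CH:7]/O)[NH2:5]>>C[C:8](C)=[N:2][CH:7](O)[NH2:5]`. Sorted by what happens to the bonds, this step stands with steps that start from one molecule, from a public data set, recomputed alike, in which likewise a carbon-nitrogen bond forms, a carbon-nitrogen bond breaks, a carbon-nitrogen single bond becomes a double bond and a carbon-nitrogen double bond becomes a single bond. In the steps of one class the same bonds change and the same ones share an atom; the members have at most 10 non-hydrogen atoms.

C7-N5 has to form and C8-N5 has to break, while C7-N2 drops to a single bond and C8-N2 rises to a double bond. The starting molecule is an open-chain compound. C8 carries two methyl groups, the amino group at N5, and N2, and it bears no hydrogen. N2 also bears no hydrogen and links C8 to C7. C7 carries one hydrogen and a hydroxyl group, and its double bond runs to N2. The amino group travels from C8 to C7, the two carbons on either side of N2. At the saddle point C7, N2, C8 and N5 form a ring of four atoms. The product is also an open-chain compound: C8 now has its double bond to N2 and keeps only its two methyl groups beside it, and C7 has become a carbon with single bonds to N2, the hydroxyl group, the amino group and one hydrogen.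

The geometries come from B3LYP-D3(BJ)/def2-SVP; the barriers, electronic energies in the gas phase, count from the minimum at the reactant end of the path. This step's barrier reads 58.2 kcal/mol at B3LYP/def2-SVP and 57.9 kcal/mol at B3LYP-D3(BJ)/def2-SVP, a move by -0.3 kcal/mol. The 116 steps of its class computed alike show -0.7 kcal/mol in the median for that change, eight of ten between -2.3 kcal/mol and 0.0 kcal/mol: this step lies inside that span. The class's median move, -0.7 kcal/mol, is smaller than the allowance, so it is the allowance that counts; the barrier at B3LYP-D3(BJ)/def2-SVP of a next step computed alike is estimated by its barrier at B3LYP/def2-SVP with the class's median added, give or take 1.6 kcal/mol: it held in eight of ten or more of these steps. This step's own barriers, 58.2 kcal/mol at B3LYP/def2-SVP and 57.9 kcal/mol at B3LYP-D3(BJ)/def2-SVP, differ by 0.3 kcal/mol; adding the median gives 57.5 kcal/mol and leaves 0.4 kcal/mol: within the allowance; for this one step adding the median widens the miss. This step is one of the 116 steps counted.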